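On the left of `Fc1c(F)c(F)c([N:3]=[N+:7]=[N-:9])c(F)c1F.CO/[CH:5]=[CH:4]/C>>CO[C@@H:5]1[N:3](c2c(F)c(F)c(F)c(F)c2F)[N:7]=[N:9][C@H:4]1C`, N3 carries a pentafluorophenyl ring and stands at one end of a chain of three nitrogens, N3, N7 and N9, with a formal positive charge on N7 and a formal negative charge on N9. The other molecule is an alkene whose carbon C5 bears a methoxy group through its oxygen, while the neighbouring carbon C4 bears a methyl group; each of these two carbons also keeps one hydrogen. On the right, N3 is joined to C5 and N9 to C4, so the carbon with the methoxy group ends up beside the nitrogen with the fluorinated ring, and the carbon with the methyl group beside N9. A ring of five atoms closes, N3, N7, N9, C4 and C5, and the formal charges are gone from the drawing. Two bonds form, N3-C5 and N9-C4. C5-C4 drops to a single bond, and N3-N7 drops to a single bond.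

The step drawn here, read from left to right, is a 1,3-dipolar cycloaddition of an azide to an alkene.

What the drawing leaves open concerns the path: how high it climbs, and how the two new bonds share it. What follows is electronic energy at B3LYP-D3(BJ)/def2-SVP in the gas phase, with each barrier counted from the complex of the two partners, wherever nothing else is named. The bond orders are of Wiberg's kind, in the IAO basis.

In the calculation, the bonds to look at are N3-C5 and N9-C4. 24% into the stretch of the path in which the bonds change, the electronic energy at B3LYP-D3(BJ)/def2-SVP in the gas phase stands at 18.1 kcal/mol above the complex of the two partners; N3-C5 is 2.42 Å long (bond order 0.12), N9-C4 is 2.26 Å long (0.23).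

Where on the way does the transition state lie? The transition state is reached at 37% of the stretch of the path in which the bonds change. Judged by how far the bond changes have come at the transition state, 33% on average (under 40% early, over 60% late), the transition state is early; the per cent of the stretch says where it lies on the way, which is another measure. The climb to this saddle point comes out as a 19.5 kcal/mol barrier at B3LYP-D3(BJ)/def2-SVP in the gas phase, in electronic energy, above the complex of the two partners. For the same structure the calculation also gives a 23.4 kcal/mol barrier at ωB97M-V/def2-TZVP//B3LYP-D3(BJ)/def2-SVP in the gas phase, in electronic energy, above the complex of the two partners.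

Which of the two new bonds has come further at that point? N9-C4 is further along than N3-C5 at the transition state.

Do N3-C5 and N9-C4 change together or one after the other? Along the path N3-C5 lags behind N9-C4. Along the path the bonds change in one stage. Each bond has its own midpoint in the calculation: N9-C4 reaches half of its change at 42% of the stretch of the path in which the bonds change, and N3-C5 reaches half of its change at 65% of that stretch.

The pairs to look at next are N3 with C5 and N9 with C4. 99% into the stretch of the path in which the bonds change, the electronic energy at B3LYP-D3(BJ)/def2-SVP in the gas phase stands at 6.9 kcal/mol below the complex of the two partners; N3-C5 is 1.61 Å long (bond order 0.84), N9-C4 is 1.48 Å long (0.97).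

The path goes on beyond the point at 99% of that stretch: the energy there is still 13.1 kcal/mol above the minimum at the product end of the path. The step comes out with a -20.0 kcal/mol reaction energy at B3LYP-D3(BJ)/def2-SVP in the gas phase, in electronic energy, between the minima at the two ends of the path.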